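What does the transition state of `O=C1CC[N+:3](=[CH2:5])[N-:9]1.C=CC[CH:4]=[CH2:1]>>C=CC[C@@H:4]1[CH2:5][N:3]2CCC(=O)[N:9]2[CH2:1]1` look like, and how high is its barrier?

The forecaster reasoned that the allyl group on C4 would make the approach of C5 to C4 the harder of the two new contacts. As drawn, from left to right, this step is a 1,3-dipolar cycloaddition of an azomethine imine to an alkene. Partner A is `[CH2:5]=[N+:3]1CCC(=O)[N-:9]1`, which bears N3, C5 and N9, and partner B is `C=CC[CH:4]=[CH2:1]`, which bears C1 and C4. Partner A is a five-membered ring that holds a carbonyl group. Its methylene end is C5, on the positively charged N3, and the formal negative charge stands on N9. In partner B, C4 and C1 are the double-bonded pair, and the allyl group stands on C4. Two bonds form, C5-C4 and N9-C1, and the drawn double bonds C5-N3 and C4-C1 drop to single bonds.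

Now follow the forecast through these structures. The forecaster expected C5-C4 to lag somewhat at the transition state and to stay the longer of the two forming bonds. It reasoned that N9-C1 would run further along, since a bond between nitrogen and carbon should be intrinsically shorter. For the barrier, the forecaster argued that the carbonyl-bearing ring would stabilise the dipole and make its delocalisation costly to disturb. It reasoned that a strongly exothermic change and a plain alkene would help the other way. The forecaster concluded that the transition state would be central.

Now let us turn to the calculation, one question at a time. The path runs in one stage, with a single imaginary frequency of 368i cm-1 at the saddle point.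

Begin with the geometry of the first new bond. The optimised structure has C5-C4 measuring 2.16 Å at the transition state. The forecast of 2.30 Å for C5-C4 proved 0.14 Å too long, which counts as a hit.

Its partner bond comes next, and there the saddle point has N9-C1 measuring 2.26 Å. The forecast of 2.15 Å for N9-C1 proved 0.11 Å too short, which counts as a hit.

For comparison, the finished ring has C5-C4 measuring 1.54 Å at the product end of the path and N9-C1 measuring 1.44 Å. The motion across the saddle point can be split between the two bonds: C5-C4 makes up 67% of the stretching of the two forming bonds in the imaginary mode, and N9-C1 makes up 33% of the stretching of the two forming bonds in the imaginary mode.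

Bond orders are the next yardstick, and a word on their meaning helps: the bond orders are of Wiberg's kind, in the IAO basis and the charges are IAO charges, at B3LYP-D3(BJ)/def2-SVP. The forming bonds appear as C5-C4 with a bond order of 0.39 at the transition state and N9-C1 with a bond order of 0.30. The two drawn double bonds appear as C5-N3 with a bond order of 1.36 and C4-C1 with a bond order of 1.53. Set against the whole path, C5-C4 stands at 40% of its change in bond order, and N9-C1 stands at 31% of its change in bond order. The forecast that C5-C4 would lag behind N9-C1 and stay the longer bond does not hold: C5-C4 is both further along and shorter. On average the two forming bonds stand at 35% of their change in bond order. The blind forecast that the transition state would be central does not hold: this is an early transition state.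

That leaves the energies, and one convention covers them. Unless something else is named, barriers are counted from the separated molecules and given in electronic energy, in the gas phase, at ωB97M-V/def2-TZVP//B3LYP-D3(BJ)/def2-SVP. Distortion comes first: the electronic distortion energy of partner A at B3LYP-D3(BJ)/def2-SVP in the gas phase, 13.6 kcal/mol, is larger than that of partner B, 8.4 kcal/mol. Against that stands an electronic interaction energy of -15.7 kcal/mol between the two distorted partners at the transition state at B3LYP-D3(BJ)/def2-SVP in the gas phase. The 13.6 kcal/mol of electronic energy to distort partner A, the 8.4 kcal/mol of electronic energy to distort partner B and the electronic interaction energy of -15.7 kcal/mol between them add up to the barrier of 6.3 kcal/mol in electronic energy above the separated molecules at B3LYP-D3(BJ)/def2-SVP in the gas phase. Across the whole step the calculation has a reaction energy of -45.6 kcal/mol at ωB97M-V/def2-TZVP//B3LYP-D3(BJ)/def2-SVP in the gas phase, in electronic energy, between the separate, relaxed molecules of the two sides. For the barrier you asked about, the answer is a barrier of 10.8 kcal/mol at ωB97M-V/def2-TZVP//B3LYP-D3(BJ)/def2-SVP in the gas phase, in electronic energy, above the separated molecules. The blind forecast of 17.0 kcal/mol for the barrier in electronic energy above the separated molecules at ωB97M-V/def2-TZVP//B3LYP-D3(BJ)/def2-SVP in the gas phase proved 6.2 kcal/mol too high.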